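Two new bonds have to be made in `CC/[CH:6]=[N+:7](/C)[O-:1].c1coc([C:3]#[CH:8])n1>>CC[C@H:6]1[N:7](C)[O:1][CH:8]=[C:3]1c1ncco1`: C6-C3 and O1-C8. Nothing is drawn as broken outright. C6-N7 drops to a single bond, and C3-C8, a triple bond on the left, stands as a double bond in the product. C6 carries the ethyl group, N7 the methyl group and C3 the oxazole ring, while C8 is the terminal alkyne carbon. On the left, N7 bears the formal positive charge and O1 the formal negative charge. The new ring holds five atoms: C6, N7, O1, C8 and C3.

The step drawn here, read from left to right, is a 1,3-dipolar cycloaddition of a nitrone to an alkyne.

Two questions are open. How high is the barrier of this one saddle point, and how far does that figure move from one kind of energy to the next? And how far does it move when the same geometries are taken to other levels?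

Here the level is ωB97M-V/def2-TZVP//B3LYP-D3(BJ)/def2-SVP in the gas phase, energies are told in electronic energy and a barrier is measured from the separated molecules, save where something else is named. The calculation finds an 8.1 kcal/mol barrier above the separated molecules, in electronic energy at ωB97M-V/def2-TZVP//B3LYP-D3(BJ)/def2-SVP in the gas phase. Zero-point energy is the next term to enter, and the figure becomes a 9.2 kcal/mol barrier above the separated molecules, in electronic energy with zero-point energy at ωB97M-V/def2-TZVP//B3LYP-D3(BJ)/def2-SVP in the gas phase. Enthalpy is the next kind of energy, and the saddle point then carries an 8.8 kcal/mol barrier above the separated molecules, in enthalpy at ωB97M-V/def2-TZVP//B3LYP-D3(BJ)/def2-SVP in the gas phase. The harmonic treatment of free energy gives a 21.7 kcal/mol barrier above the separated molecules, in free energy (harmonic, 1 atm) at ωB97M-V/def2-TZVP//B3LYP-D3(BJ)/def2-SVP in the gas phase.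

The treatment of low modes after Grimme gives each vibration an entropy between that of a harmonic oscillator and that of a free rotor, the closer to the rotor the softer the vibration, while zero-point energy and enthalpy stay harmonic. With those low modes, the free energy comes to a 22.6 kcal/mol barrier above the separated molecules, in free energy (low modes after Grimme, 1 atm) at ωB97M-V/def2-TZVP//B3LYP-D3(BJ)/def2-SVP in the gas phase. The standard state is the remaining choice. Changing it in the harmonic treatment gives a 19.8 kcal/mol barrier above the separated molecules, in free energy (harmonic, 1 M) at ωB97M-V/def2-TZVP//B3LYP-D3(BJ)/def2-SVP in the gas phase. The same change with the low modes after Grimme gives a 20.7 kcal/mol barrier above the separated molecules, in free energy (low modes after Grimme, 1 M) at ωB97M-V/def2-TZVP//B3LYP-D3(BJ)/def2-SVP in the gas phase.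

The geometries can stay as they are while the energy is evaluated anew. With the saddle point and the minima on both sides kept as optimised at B3LYP-D3(BJ)/def2-SVP, the barrier in electronic energy above the separated molecules in the gas phase comes to 3.6 kcal/mol at B3LYP-D3(BJ)/def2-SVP, 10.5 kcal/mol at B3LYP/6-31G(d), 9.5 kcal/mol at M06-2X/def2-TZVP, 10.6 kcal/mol at ωB97X-D/def2-TZVP and 8.1 kcal/mol at ωB97M-V/def2-TZVP. Each of the other levels can also be set against the level of the geometries. From B3LYP-D3(BJ)/def2-SVP to B3LYP/6-31G(d)//B3LYP-D3(BJ)/def2-SVP the barrier, counted from the separated molecules, rises by 6.9 kcal/mol; both barriers are in electronic energy in the gas phase. In the same way, from B3LYP-D3(BJ)/def2-SVP to M06-2X/def2-TZVP//B3LYP-D3(BJ)/def2-SVP the barrier, counted from the separated molecules, rises by 5.9 kcal/mol; both barriers are in electronic energy in the gas phase. Likewise, from B3LYP-D3(BJ)/def2-SVP to ωB97X-D/def2-TZVP//B3LYP-D3(BJ)/def2-SVP the barrier, counted from the separated molecules, rises by 7.0 kcal/mol; both barriers are in electronic energy in the gas phase.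

The step has a reaction energy of -49.0 kcal/mol between the minima at the two ends of the path, in electronic energy at ωB97M-V/def2-TZVP//B3LYP-D3(BJ)/def2-SVP in the gas phase. The path shows a reaction energy of -47.1 kcal/mol between the minima at the two ends of the path, in electronic energy at B3LYP-D3(BJ)/def2-SVP in the gas phase.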